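`O=[C:5]=[CH:9]Br.Fc1cc(F)cc([CH:6]=[O:7])c1>>O=[C:5]1[C@@H:9](Br)[C@@H:6](c2cc(F)cc(F)c2)[O:7]1`

`O=[C:5]=[CH:9]Br.FC(F)[CH:6]=[O:7]>>O=[C:5]1[C@H:9](Br)[C@H:6](C(F)F)[O:7]1`

The pair shown is made of two reactions of a single class: from left to right as drawn, a [2+2] cycloaddition of a ketene with a carbonyl compound to a beta-lactone each time.

On the left-hand side of both reactions stands the same ketene: C5 carries the carbonyl oxygen and is double-bonded to C9, and C9 bears bromine and one hydrogen. Beside it stands an aldehyde, with C6 as its carbonyl carbon and O7 as its carbonyl oxygen. The right-hand side of each reaction is one molecule, a beta-lactone, and every atom of the left-hand side stands in it. Its ring has four members, three carbons and one oxygen. Two bonds are present on the right-hand side that the left-hand side lacks: C9-C6 and C5-O7. C9-C5 drops to a single bond, and C6-O7 drops to a single bond; as drawn, no bond breaks outright. The one group that is changed sits on C6, an atom whose bonds change. In the 3,5-difluorophenyl member, C6 is bonded to a carbon of a benzene ring that has fluorine at both meta positions. In the difluoromethyl member, C6 is bonded to a carbon bearing two fluorines and one hydrogen. On the left-hand side this group is attached to the aldehyde carbon; on the right-hand side it is attached to the ring carbon between O7 and C9. In each member the fluorines stand further off, on atoms of the group.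

The four reaction energies are electronic energies, computed at B3LYP-D3(BJ)/def2-SVP; either member's reaction energy is a difference between the separate, relaxed molecules of the two sides: right-hand side less left-hand side; which member has the lower, that is the more negative, reaction energy is said only for differences above 1.0 kcal/mol; reactants and products keep their gas-phase structures, and the solvent model is applied to these in a single-point calculation.

In the gas phase the 3,5-difluorophenyl member shows a reaction energy of -31.6 kcal/mol, the difluoromethyl member one of -38.9 kcal/mol: a difference of 7.3 kcal/mol, and the difluoromethyl member lies lower.

In a conductor-like polarizable continuum model of toluene the reaction energy of the 3,5-difluorophenyl member is -32.2 kcal/mol and that of the difluoromethyl member -39.6 kcal/mol; the difference comes to 7.4 kcal/mol, and the lower value belongs to the difluoromethyl member.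

Subtracting the 3,5-difluorophenyl member's reaction energy from the difluoromethyl member's gives the energy of a formal exchange: the difluoromethyl member's reaction forwards, the 3,5-difluorophenyl member's backwards.

From the gas phase to the conductor-like model of toluene, -0.6 kcal/mol is the shift of the 3,5-difluorophenyl member's reaction energy and -0.7 kcal/mol that of the difluoromethyl member's; the difference was -7.3 kcal/mol and becomes -7.4 kcal/mol: a change of 0.1 kcal/mol.

From 357 reactions of this class 461 pairs were formed and counted: signs aside, the median is 0.2 kcal/mol for a reaction energy's shift and 0.2 kcal/mol for a difference's change, and 0.4 kcal/mol bounds the change in eight pairs out of ten; of 393 pairs with a lower member in the gas phase, that member is still the lower in the conductor-like model of toluene in 387, the other one in none, and the call is too close in 6; this pair was itself counted.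

Given a further pair from this class, the difference in the gas phase is kept as the estimate in the conductor-like model of toluene, with 0.4 kcal/mol either way covering eight cases out of ten; of the 393 ranked pairs the ranking survives in 387; in this class one reaction energy alone shifts no more than a difference changes: 0.2 kcal/mol against 0.2 kcal/mol in the median; the 0.4 kcal/mol reflects how the differences scatter, not how accurate the continuum model is.

For this pair the rule is off by 0.1 kcal/mol, a miss within the 0.4 kcal/mol that covers eight pairs in ten; in the gas phase as in the conductor-like model of toluene, the lower reaction energy belongs to the difluoromethyl member.

How often such an estimate holds was counted on some computed cases of the class; for further cases it may hold less often.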